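`CCC(=O)c1ccc([C:9]#[N+:7][S-:8])cc1.Br[C:2]#[CH:6]>>CCC(=O)c1ccc(-[c:9]2[n:7][s:8][c:2](Br)[cH:6]2)cc1`

`COCc1ccc([C:9]#[N+:7][S-:8])cc1.Br[C:2]#[CH:6]>>COCc1ccc(-[c:9]2[n:7][s:8][c:2](Br)[cH:6]2)cc1`

The pair shown is made of two reactions of a single class: each time, from left to right as drawn, a 1,3-dipolar cycloaddition of a nitrile sulfide to an alkyne.

Common to both reactions: the left-hand side is a para-substituted benzene ring carrying a nitrile sulfide, plus bromoethyne, and the right-hand side is one molecule. In the nitrile sulfide, C9 hangs on the benzene ring and is triple-bonded to N7, and N7 is bonded to S8, with a formal plus on N7 and a formal minus on S8. In bromoethyne, C2 holds the bromine, C6 holds the hydrogen, and the two carbons share a triple bond. On the right of each reaction stands an isothiazole with a bromine and an aryl substituent: a five-membered ring with no formal charges. Its ring atoms, in order, are C9, N7, S8, C2 and C6. Two bonds are new: C9-C6 forms and S8-C2 forms. Nothing is drawn as breaking, but the two triple bonds are gone: C9-N7 and C6-C2 are now ring bonds of the isothiazole.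

One group differs. The propanoyl member has a propanoyl group on the benzene ring, joined through its carbonyl carbon; the methoxymethyl member has a methoxymethyl group there, joined through its methylene carbon. The group stands on no atom whose bonds change and next to none. It is further off: para, across the benzene ring from the carbon bearing C9, on both sides of each reaction.

The four reaction energies are electronic energies, computed for the gas phase; for both members the reaction energy is taken between the separate, relaxed molecules of the two sides, right-hand side less left-hand side; which member has the lower, that is the more negative, reaction energy is said only for differences above 1.0 kcal/mol; the same structures, those optimised at B3LYP-D3(BJ)/def2-SVP, are used at both levels. At M06-2X/def2-TZVP the propanoyl member shows a reaction energy of -84.2 kcal/mol, the methoxymethyl member one of -83.2 kcal/mol; with a difference of 1.0 kcal/mol no lower member is named. Taken at ωB97M-V/def2-TZVP, the reaction energy is -91.4 kcal/mol in the propanoyl member's case and -90.2 kcal/mol in the methoxymethyl member's; the difference comes to 1.2 kcal/mol, and the lower value belongs to the propanoyl member. Subtracting the propanoyl member's reaction energy from the methoxymethyl member's gives the energy of a formal exchange: the methoxymethyl member's reaction forwards, the propanoyl member's backwards. The shifts from M06-2X/def2-TZVP to ωB97M-V/def2-TZVP are -7.2 kcal/mol (the propanoyl member) and -7.0 kcal/mol (the methoxymethyl member); the difference reads +1.0 kcal/mol at M06-2X/def2-TZVP and +1.2 kcal/mol at ωB97M-V/def2-TZVP and so changes by 0.2 kcal/mol. In this class, where 434 pairs of 325 reactions are counted, the median shift of a reaction energy is 7.1 kcal/mol in size, the median change of a difference 0.2 kcal/mol; eight in ten differences change by 0.6 kcal/mol or less; a lower member can be named at M06-2X/def2-TZVP in 235 pairs: at ωB97M-V/def2-TZVP the same member is lower in 222, the other in none, and the call is too close in 13; this pair is one of the pairs counted for the class. If a pair is a new one of this class, the difference at M06-2X/def2-TZVP serves as the estimate at ωB97M-V/def2-TZVP, to within 0.6 kcal/mol eight times out of ten; the lower member stays the lower in 222 of 235 pairs that can be ranked; a difference changes by 0.2 kcal/mol in the median, a reaction energy on its own shifts by 7.1 kcal/mol: at least twice as much; the accuracy of either level is not what these counts test. In this pair the difference changes by 0.2 kcal/mol, within the rule's 0.6 kcal/mol; the call is too close at M06-2X/def2-TZVP; at ωB97M-V/def2-TZVP the lower reaction energy belongs to the propanoyl member.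

How often such an estimate holds was counted on some computed cases of the class; for further cases it may hold less often.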